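`O=[c:5]1[o:9][c:2](C(F)F)[n:8][n:7]1C1CC1`

Note to self, reading the drawing before anything else. The reactant is a five-membered ring with two neighbouring nitrogens. Going round it: C5, O9, C2, N8, N7, and back to C5. C5 carries the carbonyl oxygen outside the ring and has O9 and N7 as ring neighbours. C2 carries the difluoromethyl group and has O9 and N8 as ring neighbours. N7 carries the cyclopropyl group and has N8 and C5 as ring neighbours. N8 carries nothing beyond its two ring bonds.

The step as drawn: `O=[c:5]1[o:9][c:2](C(F)F)[n:8][n:7]1C1CC1>>O=[C:5]=[O:9].FC(F)[C:2]#[N+:8][N-:7]C1CC1`

As drawn, from left to right, this step is a loss of carbon dioxide from a 1,3,4-oxadiazol-2(3H)-one to a nitrile imine.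

Comparing the two sides, C2-O9 breaks and N7-C5 breaks, and these are the two ring bonds that the drawing takes apart. C5 keeps O9 and its carbonyl oxygen, so those three atoms leave as carbon dioxide. The other fragment is an open chain: the difluoromethyl group on C2, then N8, then N7 with the cyclopropyl group. It is drawn with a triple bond C2-N8, a positive formal charge on N8 and a negative formal charge on N7. The two substituents stay on their atoms on both sides of the arrow.

Conventions for my later self: here the level is B3LYP-D3(BJ)/def2-SVP in the gas phase, energies are told in electronic energy and a barrier is measured from the minimum at the reactant end of the path, save where something else is named. For the ring bonds, bond orders are Wiberg bond orders in the IAO basis and charges are IAO charges.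

The bonds to read along the path are C2-O9, next to the difluoromethyl group, and N7-C5, next to the cyclopropyl group. Once 1% of the stretch of the path in which the bonds change lies behind, the electronic energy at B3LYP-D3(BJ)/def2-SVP in the gas phase has come to 12.1 kcal/mol above the minimum at the reactant end of the path; C2-O9 measures 1.45 Å (bond order 1.00), N7-C5 measures 1.39 Å (1.09). Same atoms again: C2 and O9, N7 and C5. Once 50% of that stretch lies behind, the energy has come to 57.3 kcal/mol; C2-O9 measures 2.26 Å (bond order 0.21), N7-C5 measures 1.71 Å (0.57).

Where does the transition state lie? The transition state lies at 53% of the stretch of the path in which the bonds change. How high does the barrier come out? The calculation finds a barrier that comes to 57.5 kcal/mol in electronic energy above the minimum at the reactant end of the path at B3LYP-D3(BJ)/def2-SVP in the gas phase. Beside it stands a barrier that comes to 64.4 kcal/mol in electronic energy above the minimum at the reactant end of the path at ωB97M-V/def2-TZVP//B3LYP-D3(BJ)/def2-SVP in the gas phase. How far have the bond changes come at that saddle point? Judged by how far the bond changes have come at the transition state, 69% on average (under 40% early, over 60% late), the transition state is late; the per cent of the stretch says where it lies on the way, which is another measure. Along the path the bonds change in one stage.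

The path goes on beyond the point at 50% of the stretch of the path in which the bonds change: the energy there is still 21.4 kcal/mol above the minimum at the product end of the path. The step carries a reaction energy that comes to 35.9 kcal/mol in electronic energy between the minima at the two ends of the path at B3LYP-D3(BJ)/def2-SVP in the gas phase.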